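`[H]/N=C(\N)N[C:1](=C)[C:6]#[N:4]`

Two bonds carry this step: C1-C6 breaks and C1-N4 forms. In the reactant `[H]/N=C(\N)N[C:1](=C)[C:6]#[N:4]` the cyano group hangs on C1 through its carbon, C6, and N4 is the free end. In the product `[H]/N=C(\N)N[C:1](=C)[N+:4]#[C-:6]` the same two atoms are turned round. N4 is now bonded to C1 and bears a formal positive charge, while C6 is the free end and bears a formal negative charge. The methylene group on C1 and the guanidine unit attached through nitrogen are drawn the same on both sides.

On which structures do the energies stand? The saddle point and the two minima next to it were optimised at B3LYP-D3(BJ)/def2-SVP in the gas phase. Every other level enters as a single point on these three structures.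

What has to be fixed before an energy can be named? A convention, and it is this: what follows is electronic energy at B3LYP-D3(BJ)/def2-SVP in the gas phase wherever nothing else is named, with each barrier counted from the minimum at the reactant end of the path.

How high is the passage from the carbon-bound to the nitrogen-bound form, and how does the number depend on the level chosen? Taking the geometry's own level, then the same functional stripped of its correction term, then the third level with its own basis set, on the geometries optimised at B3LYP-D3(BJ)/def2-SVP, the saddle point's and those of the minima on both sides, the barrier in electronic energy above the minimum at the reactant end of the path in the gas phase comes to 56.7 kcal/mol at B3LYP-D3(BJ)/def2-SVP, 56.6 kcal/mol at B3LYP/def2-SVP and 52.2 kcal/mol at ωB97M-V/def2-TZVP.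

Where does the product minimum lie against the reactant minimum? At the geometry's own level the calculation yields a reaction energy in electronic energy between the minima at the two ends of the path at B3LYP-D3(BJ)/def2-SVP in the gas phase that comes to 18.7 kcal/mol. The second level has a reaction energy in electronic energy between the minima at the two ends of the path at B3LYP/def2-SVP//B3LYP-D3(BJ)/def2-SVP in the gas phase that comes to 19.0 kcal/mol. For the third level the single points lead to a reaction energy in electronic energy between the minima at the two ends of the path at ωB97M-V/def2-TZVP//B3LYP-D3(BJ)/def2-SVP in the gas phase that comes to 18.6 kcal/mol.

What remains is the distance of each barrier from that of the geometry's own level, taken in the same order. For the second level, going from B3LYP-D3(BJ)/def2-SVP to B3LYP/def2-SVP//B3LYP-D3(BJ)/def2-SVP, in electronic energy in the gas phase, moves the barrier, counted from the minimum at the reactant end of the path, by 0.1 kcal/mol, which counts as about the same.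

And for the third level? Here going from B3LYP-D3(BJ)/def2-SVP to ωB97M-V/def2-TZVP//B3LYP-D3(BJ)/def2-SVP, in electronic energy in the gas phase, lowers the barrier, counted from the minimum at the reactant end of the path, by 4.5 kcal/mol.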